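Ethyl, methyl and methoxy groups sit on or next to the reacting atoms in `CC/[CH:8]=[N+:5](/C)[CH2-:9].CO[C:3](C)=[CH2:6]>>CC[C@H:8]1[N:5](C)[CH2:9][CH2:6][C@@:3]1(C)OC`. The step drawn here, read from left to right, is a 1,3-dipolar cycloaddition of an azomethine ylide to an alkene. In the azomethine ylide, C8 carries an ethyl group and one hydrogen and is drawn with a double bond to N5. N5 bears a methyl group and the formal positive charge. C9 is a methylene end, joined to N5 by a single bond and bearing the formal negative charge. In the alkene, C3 carries a methoxy group and a methyl group, and C6 is the methylene end of the double bond C3-C6. Two bonds form. C8-C3 joins the ethyl-bearing carbon of the ylide to the carbon with the methoxy and methyl groups, and C9-C6 joins the two methylene ends. C8-N5 drops to a single bond, and C3-C6 drops to a single bond. The product is a neutral five-membered ring of N5, C8, C3, C6 and C9, with C8 and C3 drawn as stereocentres. The barriers told here are electronic energies, all at B3LYP-D3(BJ)/def2-SVP; no structure was relaxed in a solvent model: each such model acts on the gas-phase geometries as they are; barriers are heights above the separated molecules. This step's barrier stands at 5.4 kcal/mol in the gas phase and at 7.1 kcal/mol in a conductor-like polarizable continuum model of acetonitrile; the shift with the change of medium is +1.7 kcal/mol. In the class as counted, 112 steps, the median shift of the barrier is +2.4 kcal/mol; eight of ten lie between +1.7 kcal/mol and +3.5 kcal/mol; this step belongs to those counted and lies at the lower edge of that span. Turning to a further step of this class, its barrier in the gas phase plus 2.4 kcal/mol stands for the one in the conductor-like model of acetonitrile; the margin on that is 1.1 kcal/mol, the farthest that the span runs from its median; the margin tells how well the one medium's barrier can stand in for the other's, nothing on the continuum model's accuracy. For the step at hand, 5.4 kcal/mol plus 2.4 kcal/mol gives 7.8 kcal/mol, and the calculation in the conductor-like model of acetonitrile has 7.1 kcal/mol, so that 0.7 kcal/mol lies between the two, inside the margin; without the 2.4 kcal/mol of the rule the gap is 1.7 kcal/mol.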